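How high is the barrier when `[N-:3]=[N+:7]=[N:1][C:9](=O)[C:5](F)(F)F` loses its nitrogen, and does that number depend on the level of theory?

Let us begin with the drawn structure and take it one atom at a time. C9 is the carbonyl carbon. It carries its oxygen, and it has two neighbours that matter here: C5, the carbon of the trifluoromethyl group, and N1, the start of the azide chain. That chain runs from N1 through N7 to N3, with a formal plus charge on N7 and a formal minus charge on N3.

Now look at the products, `[N:3]#[N:7]` and `O=[C:9]=[N:1][C:5](F)(F)F`. N7 and N3 have left as a molecule of their own, and N1-N7 breaks. The trifluoromethyl group has moved from carbon to nitrogen: C5-C9 breaks and C5-N1 forms. C9-N1 rises to a double bond, and N7-N3 is drawn as a triple bond in the product.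

As drawn, from left to right, this step is a Curtius rearrangement.

The saddle point and the minima on both sides were optimised at B3LYP-D3(BJ)/def2-SVP. The other two levels, B3LYP/6-31G(d) and PBE0-D3(BJ)/def2-SVP, are single points on those geometries. That leaves three questions for us. How far does the barrier shift at each of those levels? How high is it at each one? And what energy lies between the two sides of the step?

One convention comes first: barriers are counted from the reactant at its lowest located minimum; unless something else is named they are given in electronic energy, in the gas phase, at B3LYP-D3(BJ)/def2-SVP.

We take the shifts before the barriers. Going from B3LYP-D3(BJ)/def2-SVP to B3LYP/6-31G(d)//B3LYP-D3(BJ)/def2-SVP, in electronic energy in the gas phase, lowers the barrier, counted from the reactant at its lowest located minimum, by 5.6 kcal/mol. For the remaining level, going from B3LYP-D3(BJ)/def2-SVP to PBE0-D3(BJ)/def2-SVP//B3LYP-D3(BJ)/def2-SVP, in electronic energy in the gas phase, raises the barrier, counted from the reactant at its lowest located minimum, by 5.8 kcal/mol.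

Now for the barriers themselves: on the geometries optimised at B3LYP-D3(BJ)/def2-SVP, the saddle point's and those of the minima on both sides, the barrier in electronic energy above the reactant at its lowest located minimum in the gas phase comes to 41.0 kcal/mol at B3LYP-D3(BJ)/def2-SVP, 35.4 kcal/mol at B3LYP/6-31G(d) and 46.8 kcal/mol at PBE0-D3(BJ)/def2-SVP.

The last question concerns the two sides of the step. At the level of the geometries, the calculation arrives at a reaction energy of -55.3 kcal/mol in electronic energy between the separate, relaxed molecules of the two sides at B3LYP-D3(BJ)/def2-SVP in the gas phase. The first single point brings a reaction energy of -58.0 kcal/mol in electronic energy between the separate, relaxed molecules of the two sides at B3LYP/6-31G(d)//B3LYP-D3(BJ)/def2-SVP in the gas phase. The second brings a reaction energy of -52.1 kcal/mol in electronic energy between the separate, relaxed molecules of the two sides at PBE0-D3(BJ)/def2-SVP//B3LYP-D3(BJ)/def2-SVP in the gas phase. Outside that comparison, ωB97M-V/def2-TZVP, which benchmarks usually find more accurate, gives this step a barrier of 32.3 kcal/mol and a reaction energy of -64.9 kcal/mol on the same geometries.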